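Notes to self, to reread later. Start at the reactant end of the path, with the drawn reaction in front of me: `CC(=O)OCC1(C)C[C:7](=[O+:4][O-:6])C1>>CC(=O)OCC1(C)C[C:7]2(C1)[O:4][O:6]2`.

Left side first. The skeleton is a four-membered carbon ring. C7 is one of its members, and its two ring neighbours are methylene carbons, each of which leads on to the quaternary ring carbon across from C7. That quaternary carbon carries a methyl group and a side arm: a methylene joined to the single-bonded oxygen of an acetate ester. C7 has a double bond to O4. O4 carries the formal plus charge and has a single bond to O6, which carries the formal minus charge.

The step drawn here, read from left to right, is a closure of a carbonyl oxide to a dioxirane.

Now the right side. It has a three-membered ring made of two oxygen atoms and one carbon, and that carbon is also a member of the four-membered ring, which makes the molecule a spiro compound. No formal charges remain. Reading the two sides against each other, the new bond is C7-O6. C7-O4 drops to a single bond. O4 is the middle oxygen on the left, and on the right it is bonded to both C7 and O6. The methyl group, the ester arm and the two ring methylenes are drawn alike on both sides.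

Energies and bond orders come next, and two conventions need fixing. Here the level is B3LYP-D3(BJ)/def2-SVP in the gas phase, energies are told in electronic energy and a barrier is measured from the minimum at the reactant end of the path, save where something else is named. By bond order is meant the Wiberg bond order in the IAO basis, by charge the IAO charge.

How high is the climb for this ring closure? It comes out as a barrier of 20.5 kcal/mol in electronic energy above the minimum at the reactant end of the path at B3LYP-D3(BJ)/def2-SVP in the gas phase. Beside that stands a barrier of 17.9 kcal/mol in electronic energy above the minimum at the reactant end of the path at ωB97M-V/def2-TZVP//B3LYP-D3(BJ)/def2-SVP in the gas phase.

Where does the transition state lie? The transition state lies at 9% of the stretch of the path in which the bonds change. And how far has the bond change come at the transition state? Judged by how far the bond change has come at the transition state, 13% (under 40% early, over 60% late), the transition state is early; the per cent of the stretch says where it lies on the way, which is another measure. The path runs in one stage.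

The bond to watch is C7-O6, between the ring carbon and the terminal oxygen. 9% into the stretch of the path in which the bonds change, the electronic energy at B3LYP-D3(BJ)/def2-SVP in the gas phase stands at 20.5 kcal/mol above the minimum at the reactant end of the path; C7-O6 is 1.99 Å long (bond order 0.35).

Where along the stretch does C7-O6 reach the middle of its change? C7-O6 is half changed at 41% of the stretch of the path in which the bonds change.

Stay with C7-O6 and look again at the distance from C7 to O6. 74% into the stretch of the path in which the bonds change, the electronic energy at B3LYP-D3(BJ)/def2-SVP in the gas phase stands at 1.9 kcal/mol above the minimum at the reactant end of the path; C7-O6 is 1.60 Å long (bond order 0.80).

The path goes on beyond the point at 74% of that stretch: the energy there is still 22.1 kcal/mol above the minimum at the product end of the path. The calculation gives a reaction energy of -20.2 kcal/mol in electronic energy between the minima at the two ends of the path at B3LYP-D3(BJ)/def2-SVP in the gas phase.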